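The forecaster saw the drawn structures, the bonds that change, the level, the medium and what was asked; it saw no number of the calculation. The step on the page is `N#CC[C:9](/[CH:8]=[CH:1]/CCC[CH:2]=[CH2:4])=[CH2:7]>>N#CC[C:9]1=[CH:8][C@@H:1]2CCC[C@@H:2]2[CH2:4][CH2:7]1`. The step drawn here, read from left to right, is an intramolecular Diels-Alder reaction.

A synthetic chemist reads such a drawing in a plain way: what is joined to what, and what has to change. The open chain carries two double bonds joined by a single bond in the run C7, C9, C8, C1. A three-carbon tether leads from C1 to C2, which holds a terminal double bond to C4. A cyanomethyl group stands on C9. The two bonds that form are C1-C2 and C7-C4. C8-C9 rises to a double bond, and C1-C8, C9-C7 and C2-C4 each drop to a single bond. The product is a six-membered ring fused to a five-membered ring, and it keeps the cyanomethyl group.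

The forecaster reasoned that neither the cyanomethyl group nor the plain terminal alkene would make the two new bonds very unequal. It reasoned that the tether would hold C1 and C2 close, so C1-C2 should be the shorter of the pair and C7-C4 somewhat longer. The forecaster expected a barrier like that of a thermal reaction between a plain diene and a plain alkene. It expected the tether to take a little off that height and the closing of the five-membered ring to add some back. The forecaster judged that both new bonds would still be long at the transition state and that this point would be central, midway between reactant and product.

Now to the calculation. The saddle point carries a single imaginary frequency of 489i cm-1, and the path runs in one stage. The ring fusion there is cis. Take the new bond next to the tether. The optimised structure has C1-C2 at 2.34 Å at the transition state. The forecast of 2.20 Å for C1-C2 turned out 0.14 Å too short, which counts as a hit. At the other end of the new ring stands C7-C4 at 2.16 Å. The forecast of 2.31 Å for C7-C4 turned out 0.15 Å too long, which counts as a hit. But the forecast that C1-C2 would be the shorter of the pair does not hold: C7-C4 is the shorter at the transition state. For scale, the product has C1-C2 at 1.55 Å at the product end of the path and C7-C4 at 1.53 Å.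

A second ruler comes next: charges are IAO charges and bond orders are Wiberg bond orders in the IAO basis, at B3LYP-D3(BJ)/def2-SVP. The two new bonds show a bond order of 0.31 for C1-C2 at the transition state and a bond order of 0.41 for C7-C4. Along the old chain stand a bond order of 1.35 for C8-C9, a bond order of 1.51 for C1-C8 and a bond order of 1.45 for C9-C7. The terminal alkene shows a bond order of 1.52 for C2-C4. Put as progress, the two forming bonds have made 36% of their change in bond order on average. The blind forecast that the transition state would be central does not hold: the saddle point is early.

The charges at the two outer carbons are next. The chain begins with C7 with a charge of -0.30 e at the reactant end of the path and C4 with a charge of -0.29 e. The saddle point carries C7 with a charge of -0.25 e at the transition state and C4 with a charge of -0.27 e.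

Now the energies. The setting, unless another is named: electronic energy, ωB97M-V/def2-TZVP//B3LYP-D3(BJ)/def2-SVP, the gas phase, with a barrier measured from the reactant at its lowest located minimum. Over the whole step the calculation arrives at a reaction energy of -39.0 kcal/mol between the reactant and the product, each at its lowest located minimum, in electronic energy at ωB97M-V/def2-TZVP//B3LYP-D3(BJ)/def2-SVP in the gas phase. What does a solvent do to the climb? At B3LYP-D3(BJ)/def2-SVP, in electronic energy, a conductor-like polarizable continuum model of acetonitrile in place of the gas phase moves the barrier, counted from the reactant at its lowest located minimum, by 0.8 kcal/mol: the two values count as about the same. Then the second solvent: at B3LYP-D3(BJ)/def2-SVP, in electronic energy, a conductor-like polarizable continuum model of toluene in place of the gas phase moves the barrier, counted from the reactant at its lowest located minimum, by 0.4 kcal/mol: the two values count as about the same. The last check is the method itself. Level after level on the same structures (the saddle point and the minima on both sides, from B3LYP-D3(BJ)/def2-SVP), the barrier in electronic energy above the reactant at its lowest located minimum in the gas phase reads 21.4 kcal/mol at B3LYP-D3(BJ)/def2-SVP, 25.2 kcal/mol at M06-2X/6-311+G(d,p), 26.2 kcal/mol at M06-2X/def2-TZVP, 20.6 kcal/mol at PBE0-D3(BJ)/def2-TZVP and 26.6 kcal/mol at ωB97M-V/def2-TZVP. The blind forecast of 27.0 kcal/mol for the barrier in electronic energy above the reactant at its lowest located minimum at ωB97M-V/def2-TZVP//B3LYP-D3(BJ)/def2-SVP in the gas phase turned out 0.4 kcal/mol too high, which counts as a hit.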